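Start with the groups on the reacting atoms in `C[C:5]#[N+:2][CH2-:1].C[C:3]#[C:4]c1c(F)c(F)c(F)c(F)c1F>>C[C:5]1=[N:2][CH2:1][C:3](C)=[C:4]1c1c(F)c(F)c(F)c(F)c1F`. The first molecule is a nitrile ylide, a chain of three reacting atoms with a group at one end. C5 carries a methyl group and is triple-bonded to N2, which bears a formal positive charge. C1, bonded to N2 on the other side, is a methylene end with two hydrogens and a formal negative charge. The second molecule is a disubstituted alkyne, and its two reacting atoms are C3 and C4, triple-bonded to each other. C3 carries a methyl group. C4 carries a pentafluorophenyl ring, attached through a ring carbon whose two neighbours each bear a fluorine. The two ends of the ylide add across the alkyne, and two bonds form while none breaks: C5-C4 closes at the end with the methyl group, and C1-C3 closes at the methylene end. The triple bond at N2 becomes a double bond to C5, the triple bond C4-C3 becomes a double bond, and both formal charges disappear. The product holds a new ring of five atoms, one of them a nitrogen. C1 is now the one saturated carbon of that ring, bonded to N2 and C3.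

This reaction's class has a card (a summary in numbers, counted over reactions of one class), which rests on 30 reactions of our own computing; each is, as drawn, a 1,3-dipolar cycloaddition of a nitrile ylide to an alkyne; these reactions all pair a nitrile ylide with a disubstituted alkyne. At ωB97M-V/def2-TZVP//B3LYP-D3(BJ)/def2-SVP in the gas phase, all energies are electronic; a barrier counts from the complex of the two partners. On the card the middle eight tenths of the barriers run from 10.8 kcal/mol to 16.2 kcal/mol, around a median of 13.1 kcal/mol. On its own members, one left out at a time, the card's estimate errs by 1.7 kcal/mol on the mean and stays within two kcal/mol for 70% of them. For this reaction the estimate, the median of the other members, is 13.2 kcal/mol. Computed, this reaction's barrier comes to 12.6 kcal/mol. This barrier lies inside the span in which eight of ten of the card's barriers lie. By 0.6 kcal/mol the estimate is too high: a miss smaller than the card's mean error, 1.7 kcal/mol. At the saddle point, C5-C4 measures 2.33 Å to 2.51 Å in eight of ten of the card's reactions, 2.45 Å by the card's estimate and 2.51 Å in the calculation; C1-C3 measures 2.42 Å to 2.63 Å in eight of ten of the card's reactions, 2.54 Å by the card's estimate and 2.46 Å in the calculation. The estimate has the two forming bonds the wrong way round: it makes C1-C3 the longer, the calculation C5-C4.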